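What the forecaster could see was the drawn reaction, `C1CC1[C@@H:7]1[O:9][CH2:5][CH2:8]1>>C1CC1[CH:7]=[O:9].[CH2:5]=[CH2:8]`, the list of bonds that change, and the level and medium of the calculation. What it could not see was any number: no energy, no distance, no bond order. The case is therefore a clean test of reasoning from structure alone.

The structures themselves are quickly read. The reactant `[CH2:5]1[CH2:8][C@H:7](C2CC2)[O:9]1` holds a four-membered ring made of C7, O9, C5 and C8, and C7 also carries a cyclopropyl group. The products are the aldehyde `[O:9]=[CH:7]C1CC1` and the alkene `[CH2:5]=[CH2:8]`. To get from one side to the other, C7-C8 breaks and C5-O9 breaks. C7-O9 rises to a double bond, and C8-C5 rises to a double bond as well. The cyclopropyl ring is drawn unchanged on both sides.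

The forecaster reasoned that a ring cleavage of this kind is thermally forbidden when both bonds go evenly. It therefore expected a lopsided transition state with much radical character. The forecaster judged the carbon-carbon bond to be the weaker of the two breaking bonds, and it expected that bond to stretch while the carbon-oxygen bond would stay partly bonded. On the energy, the forecaster argued that two sigma bonds would be partly broken before any pi bonding could pay for them. The forecaster thought the cyclopropyl group on C7 a good stabiliser of a developing radical centre at that carbon, so the barrier should come out somewhat under that of the unsubstituted parent ring. The same substituent was expected to reinforce the unevenness of the two bond lengths. Because one bond should be largely gone and the other only stretched, the forecaster concluded that the transition state would lie past the midpoint of the path, and it called the transition state late.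

The geometry comes before the energy. The reacting atoms form a ring of four atoms at the saddle point, and the question is how long its two opening edges have become. The carbon-carbon edge starts from a C7-C8 distance of 1.55 Å at the reactant end of the path, and the optimised saddle point has a C7-C8 distance of 2.03 Å at the transition state. The forecast of 2.20 Å for C7-C8 came out 0.17 Å too long. The carbon-oxygen edge begins at a C5-O9 distance of 1.44 Å at the reactant end of the path and stands at a C5-O9 distance of 1.98 Å at the transition state. For this second distance, the forecast of 1.90 Å for C5-O9 came out 0.08 Å too short, which counts as a hit.

Lengths of different kinds of bond are awkward to set against each other, and bond orders give a common scale. A word on definitions is needed here: by bond order is meant the Wiberg bond order in the IAO basis, by charge the IAO charge, at B3LYP-D3(BJ)/def2-SVP. On that scale the saddle point shows C7-C8 with a bond order of 0.43 at the transition state and C5-O9 with a bond order of 0.38. The two remaining edges of the ring appear as C8-C5 with a bond order of 1.30 and C7-O9 with a bond order of 1.27. Expressed as progress, C7-C8 has covered 57% of the way to its product bond order, and C5-O9 has covered 61% of the way to its product bond order. The calculation's own statement on the pair is that at the transition state, C5-O9 and C7-C8 are about equally far along, and along the path the bonds change in one stage. The cleavage is thus more even than forecast, and the guess that C7-C8 would be well ahead does not hold.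

The charges can be followed atom by atom through the same ring. The oxygen goes from O9 with a charge of -0.43 e at the reactant end of the path to O9 with a charge of -0.56 e at the transition state. Its carbon partner in the coming aldehyde goes from C7 with a charge of 0.12 e at the reactant end of the path to C7 with a charge of 0.26 e at the transition state. On the alkene side, one finds C8 with a charge of -0.28 e at the reactant end of the path and then C8 with a charge of -0.42 e at the transition state.

The energies need their convention stated once: unless something else is named, an energy here is an electronic energy at ωB97M-V/def2-TZVP on geometries from B3LYP-D3(BJ)/def2-SVP in the gas phase, and a barrier is counted from the minimum at the reactant end of the path. The two ends of the path are separated by a reaction energy in electronic energy between the minima at the two ends of the path at ωB97M-V/def2-TZVP//B3LYP-D3(BJ)/def2-SVP in the gas phase that comes to 4.5 kcal/mol. The climb to the saddle point comes out as a 63.6 kcal/mol barrier in electronic energy above the minimum at the reactant end of the path at ωB97M-V/def2-TZVP//B3LYP-D3(BJ)/def2-SVP in the gas phase. Against this value, the blind forecast of 56.0 kcal/mol for the barrier in electronic energy above the minimum at the reactant end of the path at ωB97M-V/def2-TZVP//B3LYP-D3(BJ)/def2-SVP in the gas phase came out 7.6 kcal/mol too low.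

There remains the place of the saddle point along the path. In bond-order terms, the two breaking bonds have made 59% of their change in bond order on average at the transition state. The blind forecast that the transition state would be late does not hold: this is a central transition state.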